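`c1ccc(C[C@H:2]2[CH:1]=[CH:3][CH2:8]2)cc1>>c1ccc(C/[CH:2]=[CH:1]/[CH:3]=[CH2:8])cc1`

`C1CC([C@@H:2]2[CH:1]=[CH:3][CH2:8]2)C1>>C1CC(/[CH:2]=[CH:1]/[CH:3]=[CH2:8])C1`

One class holds both reactions shown: taken from left to right as drawn, either one is an electrocyclic ring opening of a cyclobutene.

One swap separates the two: the benzyl member has a benzyl group where the cyclobutyl member has a cyclobutyl group. The bond changes are the same in both members. Left-hand side: a cyclobutene, its four-membered ring running C2, C1, C3, C8 and back to C2, with the ring double bond between C1 and C3. C8 is a ring methylene; C2 carries the varied group. Right-hand side: an open-chain diene, atoms in the order C2, C1, C3, C8, with C8 as its methylene end. C2-C8 breaks, which opens the ring. C2-C1 rises to a double bond. C3-C8 rises to a double bond. C1-C3 drops to a single bond. The varied group sits on C2 on both sides, so it stands directly on an atom whose bonds change: C2 is one end of the breaking bond on the left-hand side and the substituted end of the diene on the right-hand side. In the benzyl member a methylene carbon ties the group to C2, with the phenyl ring one atom further off; in the cyclobutyl member a carbon of the group's own four-membered ring is bonded to C2.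

Reaction energies are ranked with their signs, the more negative being the lower, and not ranked at 1.0 kcal/mol or less apart; both reaction energies are defined alike: the difference between the reactant and the product, each at its lowest located minimum, with the left-hand side subtracted; the structures of reactants and products were optimised once, in the gas phase, and both media use them; neither the kind of energy nor the level changes: each number is an electronic reaction energy at B3LYP-D3(BJ)/def2-SVP.

In the gas phase the reaction energy of the benzyl member is -12.9 kcal/mol and that of the cyclobutyl member -13.8 kcal/mol: too close to call, the difference being 0.9 kcal/mol.

For the reaction energy in a conductor-like polarizable continuum model of acetonitrile the calculation returns -13.7 kcal/mol for the benzyl member and -14.8 kcal/mol for the cyclobutyl member; the two differ by 1.1 kcal/mol, with the cyclobutyl member the lower.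

The difference, the cyclobutyl member's reaction energy less the benzyl member's, is itself a reaction energy: that of a formal exchange, the cyclobutyl member's reaction run forwards and the benzyl member's run backwards.

The shifts from the gas phase to the conductor-like model of acetonitrile are -0.8 kcal/mol (the benzyl member) and -1.0 kcal/mol (the cyclobutyl member); with its sign, the difference is -0.9 kcal/mol before and -1.1 kcal/mol after the change, 0.2 kcal/mol apart.

For 177 pairs from 120 reactions of the class, a pair's difference changes by a median of 0.3 kcal/mol, against 0.6 kcal/mol for a reaction energy alone, both as sizes; in eight pairs out of ten the change is 0.7 kcal/mol or less; a lower member is named in the gas phase in 114 pairs; in the conductor-like model of acetonitrile that member stays lower in 107, gives way in none, and the call is too close in 7; this pair was itself counted.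

For a pair of the class that was not counted, no correction is applied: the difference in the gas phase is taken over in the conductor-like model of acetonitrile, and eight times out of ten that misses by 0.7 kcal/mol or less; of the 114 ranked pairs the ranking survives in 107; for a single reaction energy the median shift is 0.6 kcal/mol, two times the difference's 0.3 kcal/mol or more; agreement between the two settings is counted; the accuracy of the continuum model is a separate matter.

This pair's own difference changes by 0.2 kcal/mol between the two settings, within the rule's 0.7 kcal/mol; in the gas phase no lower member can be named, while in the conductor-like model of acetonitrile the cyclobutyl member lies lower.

How often such an estimate holds was counted on some computed cases of the class; for further cases it may hold less often.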